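Formyl member: `C/[CH:9]=[CH:1]/[CH:4]=[CH:2]/C=O.C[CH:7]=[O:5]>>C[C@H:9]1[CH:1]=[CH:4][C@@H:2](C=O)[O:5][C@@H:7]1C`

Methoxy member: `CO/[CH:2]=[CH:4]/[CH:1]=[CH:9]/C.C[CH:7]=[O:5]>>CO[C@@H:2]1[CH:4]=[CH:1][C@H:9](C)[C@@H:7](C)[O:5]1`

As drawn, from left to right, either reaction is a hetero-Diels-Alder reaction of a diene with a heterodienophile.

What stays the same in both: the partner is acetaldehyde, with C7 double-bonded to O5 and a methyl group on C7, and the other molecule is an open-chain conjugated diene, C9 double-bonded to C1, C1 joined to C4, C4 double-bonded to C2, with a methyl group on C9. Two bonds form, C9-C7 and C2-O5, and no bond breaks outright. C7-O5 drops to a single bond, as do C9-C1 and C4-C2, and C1-C4 rises to a double bond. The one change is the group on C2. In the formyl member C2 carries a formyl group, attached through its carbon; in the methoxy member it carries a methoxy group, attached through its oxygen. Either group sits directly on a reacting atom: C2 is the atom that takes on the new bond to O5. Each product is a six-membered ring of C2, C4, C1, C9, C7 and O5, a dihydropyran with one ring double bond and methyl groups on C9 and C7. The formyl member's product keeps its aldehyde on C2; the methoxy member's product has C2 bonded to two oxygens, O5 and the methoxy oxygen.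

Electronic energy and the gas phase hold for every barrier here; the energies at both levels rest on the geometries optimised at B3LYP-D3(BJ)/def2-SVP; gaps of 1.0 kcal/mol or less are left uncalled; for either member a barrier is the height above the separated molecules. Each member's transition state is the exo one; the endo paths are not compared here.

At B3LYP-D3(BJ)/def2-SVP the calculation gives 28.0 kcal/mol for the formyl member and 18.6 kcal/mol for the methoxy member, a gap of 9.4 kcal/mol with the methoxy member as the lower.

At B3LYP-D3(BJ)/def2-TZVP, the formyl member has a barrier of 32.2 kcal/mol and the methoxy member one of 22.2 kcal/mol; the gap is 10.0 kcal/mol, and the lower barrier is the methoxy member's.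

With the change of level the formyl member's barrier moves by +4.2 kcal/mol and the methoxy member's by +3.6 kcal/mol; the methoxy member's barrier less the formyl member's makes a gap of -9.4 kcal/mol before the change and of -10.0 kcal/mol after, a move of 0.6 kcal/mol.

Across 509 counted pairs of 516 reactions in this class, the sizes of the moves have these medians: 3.8 kcal/mol for a barrier, 0.3 kcal/mol for a gap; for eight of ten gaps the move is 0.9 kcal/mol or less; among the 357 pairs with a called gap at B3LYP-D3(BJ)/def2-SVP the order is the same at B3LYP-D3(BJ)/def2-TZVP for 334, the other way round for 1 and too close to call for 22; this pair is one of those counted.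

As for a further pair of this class, carry the gap over from B3LYP-D3(BJ)/def2-SVP to B3LYP-D3(BJ)/def2-TZVP unchanged and allow 0.9 kcal/mol, which covers eight cases of ten; a barrier by itself moves by 3.8 kcal/mol in the median, at least twice as far as a gap (0.3 kcal/mol); these numbers are on the change of level alone, not on how true either level is.

Worked on this pair: a move of 0.6 kcal/mol, within the 0.9 kcal/mol that eight of ten keep; the order of the two holds, with the methoxy member the lower at B3LYP-D3(BJ)/def2-SVP as at B3LYP-D3(BJ)/def2-TZVP.

How often such an estimate holds was counted on some computed cases of the class; for further cases it may hold less often.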